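Which bonds have to be made and broken in `C[S:1]C(F)(F)F.Fc1ccc([C:9](=[O:4])[O:7][OH:8])cc1>>C[S@:1](C(F)(F)F)=[O:8].Fc1ccc([C:9]([OH:4])=[O:7])cc1`? S1-O8 forms and H8-O4 forms, while O8-H8 breaks and O8-O7 breaks. That makes two bonds formed and two broken, between five named atoms of the two molecules.

As drawn, from left to right, this step is an oxidation of a sulfide or thiophene at sulfur by a peracid.

What does the sulfur partner bring? The sulfide `C[S:1]C(F)(F)F` has S1 as its reacting atom. S1 carries two carbon groups, a methyl group on one side and a trifluoromethyl group on the other. As drawn, S1 has no bond to oxygen, and the three fluorines sit on the carbon attached directly to S1.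

What does the other partner bring? The peracid `Fc1ccc([C:9](=[O:4])[O:7][OH:8])cc1` holds every other labelled atom. C9 carries O4 through a double bond and O7 through a single bond, and it is attached to a benzene ring. O7 is bonded to O8, and O8 carries H8, so the chain runs from C9 through O7 and O8 to H8. The ring bears a fluorine para to the position that holds this peracid group.

Where does each atom end up? O8 moves from the peracid to the sulfur. The sulfoxide `C[S@:1](C(F)(F)F)=[O:8]` has S1 bonded to O8, and S1 still carries its methyl and trifluoromethyl groups. It is drawn with a defined configuration at S1. H8 moves from O8 to O4, which gives the carboxylic acid `Fc1ccc([C:9]([OH:4])=[O:7])cc1`.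

What happens at C9? The two oxygens on this carbon exchange their roles. O7-C9 rises to a double bond, and C9-O4 drops to a single bond. O4, the carbonyl oxygen of the peracid, is thus the hydroxyl oxygen of the acid, and O7, once bonded to O8, is the carbonyl oxygen.

What stays as it was? The methyl group, the trifluoromethyl group, the benzene ring and its fluorine appear unchanged on both sides of the reaction. All six bond changes belong to the same step.

How far have S1-O8, H8-O4, O8-H8 and O8-O7 come where the path crosses its saddle point?

How far a bond has come means the share that it has made of its change in Wiberg bond order between the path's two ends; energies are electronic, at B3LYP-D3(BJ)/def2-SVP, in the gas phase, counted from the complex of the two partners. The barrier comes to 19.4 kcal/mol, the reaction energy to -35.5 kcal/mol. The saddle point has S1-O8 at 2.04 Å (bond order 0.51), H8-O4 at 1.57 Å (bond order 0.18), O8-H8 at 1.02 Å (bond order 0.68) and O8-O7 at 1.89 Å (bond order 0.45).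

On the mean the four forming and breaking bonds have come 32% of their way at the saddle point; the 74 steps of its class computed alike show a median of 26%, eight of ten between 22% and 32%: this step lies at the upper edge of that span, within a point of its end. Cut in two at their median reaction energy, -41.7 kcal/mol, these steps part so: the more downhill half has its saddle points at a median of 24%, the other half at 28%: in this class the bonds have come less far at the saddle points of the more downhill steps; this step is of the less downhill half. Three classes, computed alike and ordered by their median reaction energies, each with that median and, behind it, the median of how far the bonds have come at its saddle points: this step's class, 74 steps: -41.7 kcal/mol, 26%; a 6 pi electrocyclic ring closure, 174 steps: -22.7 kcal/mol, 40%; a loss of dinitrogen from a 2,5-disubstituted tetrazole to a nitrile imine, 215 steps: +18.9 kcal/mol, 68%. On a next step of this step's class allow for 6 points to either side of the class's median: eight of ten or more of its steps lie within that; less far the more downhill that next step is. Oxidised sulfur needs a larger basis than def2-SVP. B3LYP-D3(BJ)/def2-SVP puts this step's reaction energy too high: on the same geometries ωB97M-V/def2-TZVP gives -44.4 kcal/mol. At ωB97M-V/def2-TZVP the median reaction energy for this step's class would be about -52 kcal/mol in place of -41.7 kcal/mol.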